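What could the forecaster see, and what was hidden? It saw the drawn structures, the list of bonds that change, the level and the medium. It saw no number of the calculation.

The reactant is `C[N:8]1[C:7](C)=[C:3](N)[C:6]1(C)N`, a ring of four atoms: N8, C7, C3 and C6. N8 bears a methyl group, C7 a methyl group, C3 an amino group, and C6 both a methyl and an amino group. The product is the open chain `C/[N:8]=[C:7](C)\[C:3](N)=[C:6](/C)N`. Between the two drawings C6-N8 breaks. C7-N8 rises to a double bond, C3-C6 rises to a double bond, and C3-C7 drops to a single bond. The four reacting atoms are the four ring atoms.

What has to be known to name a barrier from this alone? The forecaster reasoned that opening a small ring should release energy and that the open chain should profit from its joined double bonds. It reasoned that the amino group on C6 should support positive character growing on that carbon at the transition state, and that this should bring the barrier down. It thought that the groups on C3 and C7 should ease the shift of electrons toward the new carbon-nitrogen double bond. From this the forecaster expected a barrier well under that of a plain all-carbon ring of the same size.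

How long would the breaking bond be? The forecaster expected C6-N8 to be stretched well beyond its length in the ring, but it expected the bond not to be severed. Where would the transition state stand? The forecaster argued that a release of energy should pull one way and that bond breaking as the main event should pull the other way, so it expected a central transition state.

Now the geometry. At the saddle point the calculation gives a C6-N8 distance of 2.25 Å at the transition state. A length says only so much about how much bond is left, and for that a definition is needed: the charges are IAO charges and the bond orders are of Wiberg's kind, in the IAO basis, at B3LYP-D3(BJ)/def2-SVP on the data set's geometries. With it the calculation gives a C6-N8 bond order of 0.38 at the transition state, and C6-N8 stands at 61% of its change in bond order. What of the other three ring bonds? The calculation gives a C7-N8 bond order of 1.25 and a C3-C6 bond order of 1.12. The ring's drawn double bond comes out as a C3-C7 bond order of 1.55. What charge stands on the two atoms that part? The calculation finds C6 with a charge of 0.18 e and N8 with a charge of -0.41 e.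

Before any energy, the convention has to be fixed: unless something else is named, an energy here is an electronic energy at B3LYP-D3/TZVP in the gas phase, and a barrier is counted from the reactant as the data set optimised it on its own. The RGD1 data set reports no path followed from this saddle point at a DFT level; it assigned the saddle point to this reaction with a trained classifier; the energies, at B3LYP-D3/TZVP, are the set's own, and the bond orders and charges are ours, at B3LYP-D3(BJ)/def2-SVP on the set's geometries. The data set lists this step in the opposite direction: the side told here as the reactant is the one that it lists as the product, and the barrier told here is counted from the data set's own energies of the saddle point and of that side.

How high is the saddle point? The calculation gives a 25.1 kcal/mol barrier in electronic energy at B3LYP-D3/TZVP in the gas phase (above the reactant as the data set optimised it on its own). What does the opening yield? The calculation gives a -17.7 kcal/mol reaction energy in electronic energy at B3LYP-D3/TZVP in the gas phase (between the molecules of the two sides, each as the data set optimised it on its own). And the way back, closing the chain to the ring? For that the calculation gives a reverse barrier in electronic energy at B3LYP-D3/TZVP in the gas phase (above the product as the data set optimised it on its own) that comes to 42.9 kcal/mol.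

Now the verdicts, item by item. On the barrier: the blind forecast of 23.0 kcal/mol for the barrier in electronic energy at B3LYP-D3/TZVP in the gas phase (above the reactant as the data set optimised it on its own) lies 2.1 kcal/mol under the calculated value. On the breaking bond: the blind forecast of 2.05 Å for C6-N8 at the transition state is 0.20 Å shorter than the calculated value. On the position of the transition state: the blind forecast that the transition state would be central does not hold: the transition state is late.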